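What does it take to get this ring over its saddle point? I start from the drawing: `c1cncc([C:9]2(c3cccnc3)[N:3]=[N:7][CH2:2][S:6]2)c1>>c1cncc([C-:9](c2cccnc2)[S+:6]=[CH2:2])c1.[N:3]#[N:7]`

As drawn, from left to right, this step is a loss of dinitrogen from a 2,5-dihydro-1,3,4-thiadiazole to a reactive thiocarbonyl ylide, which goes on to a thiirane in the Barton-Kellogg olefination.

I read the reactant. The ring has five atoms: C9, N3, N7, C2 and S6. C9 carries two pyridine rings. C2 is a methylene end. S6 is bonded to both. N3 and N7 are joined by a double bond.

Two bonds have to break: C2-N7 and N3-C9. That frees N3 and N7 as dinitrogen. C2-S6 rises to a double bond, and N3-N7 to a triple bond. The product carries a formal minus on C9 and a formal plus on S6.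

I have questions. Do the two bonds go in a single event along the path? How long are they at the saddle point? Does charge collect on C9? How high is the climb, and where does the step end?

I take the path. Along the path the bonds change in one stage. The saddle point has a single imaginary frequency of 461i cm-1. I look at the motion. C2-N7 makes up 86% of the stretching of the two breaking bonds in the imaginary mode, and N3-C9 makes up 14% of the stretching of the two breaking bonds in the imaginary mode.

Now the geometry. The calculation starts from C2-N7 measuring 1.47 Å at the reactant end of the path and N3-C9 measuring 1.51 Å. The optimised saddle point has lengths of 1.86 Å for C2-N7 and 2.20 Å for N3-C9 at the transition state.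

Lengths are one measure. Bond orders are the next. By bond order is meant the Wiberg bond order in the IAO basis, by charge the IAO charge, at B3LYP-D3(BJ)/def2-SVP. How far has each breaking bond come? The bond order of N3-C9 at the transition state, 0.36, is smaller than that of C2-N7, 0.54. C2-N7 stands at 47% of its change in bond order at the transition state, and N3-C9 stands at 63% of its change in bond order. The two breaking bonds have made 55% of their change in bond order on average, and the transition state is central.

What about the sulfur and the leaving pair? Here I find a C2-S6 bond order of 1.18 at the transition state, a C9-S6 bond order of 1.14 and an N7-N3 bond order of 2.47.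

On to the charge at the carbon with the two pyridine rings. The calculation has C9 with a charge of 0.01 e at the reactant end of the path and C9 with a charge of -0.14 e at the transition state.

Now the height. What follows is electronic energy at ωB97M-V/def2-TZVP on geometries from B3LYP-D3(BJ)/def2-SVP in the gas phase wherever nothing else is named, with each barrier counted from the reactant at its lowest located minimum. The climb comes out as a barrier of 24.5 kcal/mol at ωB97M-V/def2-TZVP//B3LYP-D3(BJ)/def2-SVP in the gas phase, in electronic energy, above the reactant at its lowest located minimum.

Does the height depend on the functional? One set of structures, the saddle point and the minima on both sides as optimised at B3LYP-D3(BJ)/def2-SVP, gives a barrier in electronic energy above the reactant at its lowest located minimum in the gas phase of 19.0 kcal/mol at B3LYP-D3(BJ)/def2-SVP, 18.8 kcal/mol at B3LYP-D3(BJ)/6-31G(d), 22.0 kcal/mol at M06-2X/def2-TZVP, 24.8 kcal/mol at PBE0-D3(BJ)/def2-SVP and 24.5 kcal/mol at ωB97M-V/def2-TZVP.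

Where does the step end? It ends with a -0.1 kcal/mol reaction energy at ωB97M-V/def2-TZVP//B3LYP-D3(BJ)/def2-SVP in the gas phase, in electronic energy, between the separate, relaxed molecules of the two sides.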